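How far have the new bonds come at the transition state here, and how high does it lie? The step as drawn: `C[C:7](C)=[S+:1][O-:9].Clc1ccc([C:5]#[CH:2])cc1>>C[C:7]1(C)[S:1][O:9][CH:2]=[C:5]1c1ccc(Cl)cc1`. The step drawn here, read from left to right, is a 1,3-dipolar cycloaddition of a sulfine (a thiocarbonyl oxide) to an alkyne. Partner A is `C[C:7](C)=[S+:1][O-:9]`, which bears S1, C7 and O9, and partner B is `[CH:2]#[C:5]c1ccc(Cl)cc1`, which bears C2 and C5.

Reading the drawing: C7 carries two methyl groups and a double bond to S1, and S1 carries O9, with a formal positive charge on S1 and a formal negative charge on O9. On the other side, C5 bears the chlorophenyl ring and C2 bears a hydrogen. Two bonds form, C7-C5 and O9-C2, and the product ring has five atoms: C7, S1, O9, C2 and C5. C7-S1 drops to a single bond. C5-C2 drops to a double bond.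

Open questions. Which partner gives electrons to which? With the aryl ring on C5 and a hydrogen on C2, how far has each new bond come?

Frontier orbitals for the first one: the calculation has a gap of 5.0 eV from the HOMO of partner A to the LUMO of partner B at B3LYP-D3(BJ)/def2-SVP, and a gap of 4.8 eV from the HOMO of partner B to the LUMO of partner A at B3LYP-D3(BJ)/def2-SVP. A note on terms: by bond order is meant the Wiberg bond order in the IAO basis, by charge the IAO charge, at B3LYP-D3(BJ)/def2-SVP. At the oxygen end, the path opens with O9 with a charge of -0.80 e at the reactant end of the path and reaches O9 with a charge of -0.65 e at the transition state. At the alkyne end of that contact, it opens with C2 with a charge of -0.19 e at the reactant end of the path and reaches C2 with a charge of -0.09 e at the transition state.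

Now the saddle point itself. The optimised structure, with its ring of five reacting atoms, has C7-C5 at 2.49 Å and O9-C2 at 1.89 Å. For scale, the closed ring has C7-C5 measuring 1.53 Å at the product end of the path and O9-C2 measuring 1.35 Å. In bond order, C7-C5 stands at 25% of its change in bond order at the transition state, and O9-C2 stands at 39% of its change in bond order. The bond order of O9-C2 at the transition state, 0.44, is larger than that of C7-C5, 0.24. The bonds already present in the drawing show a bond order of 1.33 for C7-S1 at the transition state, a bond order of 2.38 for C5-C2 and a bond order of 1.08 for S1-O9. Placing this point on the path: the transition state is early, and along the path the bonds change in one stage.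

On to the energies, where the setting, unless another is named: electronic energy, ωB97M-V/def2-TZVP//B3LYP-D3(BJ)/def2-SVP, the gas phase, with a barrier measured from the complex of the two partners. How high is the climb? The calculation yields a barrier that comes to 30.0 kcal/mol above the complex of the two partners, in electronic energy at ωB97M-V/def2-TZVP//B3LYP-D3(BJ)/def2-SVP in the gas phase. And where does the step end? The computed answer is a reaction energy of -39.1 kcal/mol between the minima at the two ends of the path, in electronic energy at ωB97M-V/def2-TZVP//B3LYP-D3(BJ)/def2-SVP in the gas phase.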